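`C/N=[C:6](\C)[N:7](C)C.C[C:4]#[N:2]>>C/N=[C:6](C)/[N:2]=[C:4](/C)[N:7](C)C` Of the three places on the path, is the dimethylamino nitrogen of the amidine most positive at the transition state?

The first molecule, `C/N=[C:6](\C)[N:7](C)C`, is an amidine whose central carbon holds a methyl group, an imine nitrogen with its own methyl group, and a dimethylamino group. The second, `C[C:4]#[N:2]`, is a nitrile with a methyl group on the cyano carbon. In the product, `C/N=[C:6](C)/[N:2]=[C:4](/C)[N:7](C)C`, the nitrile stands between the two atoms of the former amidine bond: N7-C4 forms, C6-N2 forms, N7-C6 breaks.

For the amidine and the nitrile, where the path begins, the two partners lie side by side in one complex.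

In e, and in the order reactant end of the path, transition state, product end, the labelled atoms bear these IAO charges, at B3LYP-D3(BJ)/def2-SVP: C4 0.15, 0.19, 0.28; N2 -0.26, -0.41, -0.37; C6 0.24, 0.30, 0.25; N7 -0.19, -0.04, -0.15.

N7 is the nitrogen of the dimethylamino group, bonded to C6 in the amidine and to C4 in the product; at the transition state N7 is more positive than at the reactant end of the path, by 0.15 e, and than at the product end, by 0.11 e. N2 is the nitrogen of the cyano group, with C4 as its only neighbour in the drawn nitrile, and on the way to the transition state N2 has become more negative by 0.15 e: the largest such shift among the labelled atoms.

Once more in the order reactant end of the path, transition state, product end, the bonds that change have these Wiberg orders (IAO basis, at B3LYP-D3(BJ)/def2-SVP): N7-C4 0.00, 0.82, 1.23; C6-N2 0.00, 0.46, 1.17; N7-C6 1.12, 0.68, 0.01; C4-N2 2.88, 2.04, 1.61.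

The reacting atoms N7, C4, N2 and C6 make up a ring of four atoms at the transition state. A synchronicity of 1 would mean that the bonds that form or break (N7-C4, C6-N2 and N7-C6) have all gone through the same share of their change in bond order at the transition state; it is 0.82, and the bonds that only change their order are not counted in it.

Added up over the changing bonds that end at one atom, the Wiberg orders at the reactant end of the path, at the transition state and at the product end come to: N7 (N7-C4 and N7-C6): 1.12, 1.50, 1.24, highest at the transition state; N2 (C6-N2 and C4-N2): 2.88, 2.50, 2.78, lowest at the transition state.

Highest at the transition state, by 0.10 or more against both ends, in 97, neither highest nor lowest by that much in 2, lowest in 1: that is how the sum of the orders of an atom's changing bonds stands in every 100 labelled nitrogen and oxygen atoms, in the steps computed for this set as this one was, that have two or more such bonds and are more positive at the transition state than at either end of the path; N7 is among the 97 with the highest sum at the transition state.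

For the insertion of the cyano group into the amidine, the calculation gives a barrier in electronic energy above the separated molecules at ωB97M-V/def2-TZVP//B3LYP-D3(BJ)/def2-SVP in the gas phase that comes to 54.2 kcal/mol.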